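The azide `CSc1ccc([N:8]=[N+:2]=[N-:7])cc1` bears an aryl ring on N8, and that ring carries a methylthio group para to the azide. The alkyne `CO[C:5]#[CH:9]` bears a methoxy group on C5 and a hydrogen on C9. The reaction as drawn is `CSc1ccc([N:8]=[N+:2]=[N-:7])cc1.CO[C:5]#[CH:9]>>CO[c:5]1[n:8](-c2ccc(SC)cc2)[n:2][n:7][cH:9]1`. As drawn, from left to right, this step is a 1,3-dipolar cycloaddition of an azide to an alkyne. Two bonds must form, N8-C5 and N7-C9. The product holds a five-membered ring made of C5, N8, N2, N7 and C9, with the methoxy group standing next to the nitrogen that bears the aryl ring.

The forecaster reasoned that both partners must distort on the way to the saddle point, with the azide bending and the alkyne bending at both carbons. It reasoned that a polar push between the partners would ease this cost a little. The forecaster reasoned that the reaction should release energy, because two pi bonds would give way to two sigma bonds and a triazole ring would be gained. The methoxy group should add to this through conjugation with the ring.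

Before any figure is quoted, the terms of the count need stating: what follows is electronic energy at ωB97M-V/def2-TZVP on geometries from B3LYP-D3(BJ)/def2-SVP in the gas phase wherever nothing else is named, with each barrier counted from the separated molecules. At the saddle point the reacting atoms form a ring of five atoms. The calculation finds a barrier of 18.3 kcal/mol in electronic energy above the separated molecules at ωB97M-V/def2-TZVP//B3LYP-D3(BJ)/def2-SVP in the gas phase. The blind forecast of 22.0 kcal/mol for the barrier in electronic energy above the separated molecules at ωB97M-V/def2-TZVP//B3LYP-D3(BJ)/def2-SVP in the gas phase was 3.7 kcal/mol too high.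

A second count of the same saddle point yields a barrier of 23.6 kcal/mol in electronic energy above the complex of the two partners at ωB97M-V/def2-TZVP//B3LYP-D3(BJ)/def2-SVP in the gas phase. Counted from the complex of the two partners the barrier in electronic energy at B3LYP-D3(BJ)/def2-SVP in the gas phase is 6.7 kcal/mol higher than counted from the separated molecules. Keep basis-set superposition in mind: with a double-zeta basis, partners that sit close use each other's basis functions, so the complex and the saddle point both come out a few kcal/mol too low relative to the separated molecules.

The choice of method can be examined in the same way, on unchanged structures: the barrier in electronic energy above the separated molecules in the gas phase, always with the saddle point and the minima on both sides as optimised at B3LYP-D3(BJ)/def2-SVP, comes to 12.7 kcal/mol at B3LYP-D3(BJ)/def2-SVP, 12.7 kcal/mol at PBE0-D3(BJ)/def2-SVP, 18.7 kcal/mol at ωB97X-D/6-311+G(d,p), 20.9 kcal/mol at ωB97X-D/def2-TZVP and 18.3 kcal/mol at ωB97M-V/def2-TZVP. Taken one at a time, in electronic energy in the gas phase, the change from B3LYP-D3(BJ)/def2-SVP to PBE0-D3(BJ)/def2-SVP//B3LYP-D3(BJ)/def2-SVP moves the barrier, counted from the separated molecules, by 0.0 kcal/mol, which counts as about the same. Next, in electronic energy in the gas phase, the change from B3LYP-D3(BJ)/def2-SVP to ωB97X-D/6-311+G(d,p)//B3LYP-D3(BJ)/def2-SVP raises the barrier, counted from the separated molecules, by 6.0 kcal/mol. Then, in electronic energy in the gas phase, the change from B3LYP-D3(BJ)/def2-SVP to ωB97X-D/def2-TZVP//B3LYP-D3(BJ)/def2-SVP raises the barrier, counted from the separated molecules, by 8.2 kcal/mol.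

Going from the gas phase to a conductor-like polarizable continuum model of acetonitrile at B3LYP-D3(BJ)/def2-SVP, in electronic energy, raises the barrier, counted from the separated molecules, by 2.0 kcal/mol, while going from the gas phase to the SMD (solvation model based on density) continuum model of acetonitrile at B3LYP-D3(BJ)/def2-SVP, in electronic energy, moves the barrier, counted from the separated molecules, by 0.7 kcal/mol, which counts as about the same. Going from the gas phase to a conductor-like polarizable continuum model of toluene at B3LYP-D3(BJ)/def2-SVP, in electronic energy, raises the barrier, counted from the separated molecules, by 1.2 kcal/mol, while going from the gas phase to the SMD (solvation model based on density) continuum model of toluene at B3LYP-D3(BJ)/def2-SVP, in electronic energy, moves the barrier, counted from the separated molecules, by 0.2 kcal/mol, which counts as about the same.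

What remains is where the step leads. The step closes with a reaction energy in electronic energy between the minima at the two ends of the path at ωB97M-V/def2-TZVP//B3LYP-D3(BJ)/def2-SVP in the gas phase that comes to -72.8 kcal/mol. It shows a reaction energy in electronic energy between the minima at the two ends of the path at B3LYP-D3(BJ)/def2-SVP in the gas phase that comes to -70.5 kcal/mol. It also carries a reaction energy in electronic energy between the separate, relaxed molecules of the two sides at ωB97M-V/def2-TZVP//B3LYP-D3(BJ)/def2-SVP in the gas phase that comes to -78.1 kcal/mol. The blind forecast of -58.0 kcal/mol for the reaction energy in electronic energy between the separate, relaxed molecules of the two sides at ωB97M-V/def2-TZVP//B3LYP-D3(BJ)/def2-SVP in the gas phase was 20.1 kcal/mol too high.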